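In `C[Se@@:3](=[O:4])[CH2:7]/[CH:2]=[CH:1]/c1ccccc1Cl>>C[Se:3][O:4][C@H:1](c1ccccc1Cl)[CH:2]=[CH2:7]`, the selenium atom Se3 on the left carries a methyl group, the oxygen O4 and the methylene carbon C7. The step drawn here, read from left to right, is a [2,3]-sigmatropic rearrangement of an allylic sulfoxide or selenoxide (the Mislow-Evans type).

What stands along the carbon chain? C7 is joined to Se3 and to C2, and it bears two hydrogens. C2 bears one hydrogen and is double-bonded to C1. C1 bears one hydrogen and a benzene ring, and that ring carries a chlorine atom on the carbon next to the one joined to C1. The ring and C7 are drawn on opposite sides of the double bond between C1 and C2.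

What is drawn at selenium? The bond Se3-O4 is drawn as a double bond, and Se3 is drawn as a stereocentre. The methyl group stays on Se3 in the step, and the benzene ring stays on C1.

Which bonds change? One bond forms and one breaks: C1-O4 forms, and C7-Se3 breaks. C2-C7 rises to a double bond, C1-C2 drops to a single bond, and Se3-O4 drops to a single bond. At the transition state the reacting atoms C1, C2, C7, Se3 and O4 form a ring of five atoms.

What is new in the product? O4 now links Se3 to C1. C1 is a drawn stereocentre that bears hydrogen, the chlorinated ring, O4 and C2, and C7 is the methylene end of the new double bond.

Both barriers are electronic energies in the gas phase, counted from the reactant at its lowest located minimum, on geometries from B3LYP-D3(BJ)/def2-SVP. This step's barrier is 8.1 kcal/mol at B3LYP-D3(BJ)/def2-SVP and 17.2 kcal/mol at ωB97M-V/def2-TZVP: it moves by +9.1 kcal/mol. Over 63 steps of the class, computed alike, that change has a median of +12.1 kcal/mol; its middle eight tenths run from +7.2 kcal/mol to +13.2 kcal/mol: this step lies inside that span. In eight of ten or more of these steps the class's median, added to the barrier at B3LYP-D3(BJ)/def2-SVP, gave the barrier at ωB97M-V/def2-TZVP to within 4.9 kcal/mol: on a next step of the class computed alike allow for that much. This step's own sum, 20.2 kcal/mol, misses its barrier at ωB97M-V/def2-TZVP by 3.0 kcal/mol: within the allowance; with nothing added the two barriers lie 9.1 kcal/mol apart; this step is one of the 63 steps counted.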